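`[Au+:6]<-1(<-[C:1]2N(C=CN2c2c(cccc2C(C)C)C(C)C)c2c(cccc2C(C)C)C(C)C)<-[C:2](#[C:5]1c1cccc(c1[NH2:3])C(=[O:4])c1ccc[nH]1)C`

My organic partner is an alkyne, and its C5-C2 triple bond sits side-on on Au6. C2 carries a methyl group. C5 carries a benzene ring. The ring carbon next to that attachment bears the amino group N3, with H3 on it. The ring carbon after that bears a ketone with oxygen O4, and the ketone carbon leads on to a pyrrole ring. Here is my step: `[Au+:6]<-1(<-[C:1]2N(C=CN2c2c(cccc2C(C)C)C(C)C)c2c(cccc2C(C)C)C(C)C)<-[C:2](#[C:5]1c1cccc(c1[NH2:3])C(=[O:4])c1ccc[nH]1)C>>[Au:6](<-[C:1]1N(C=CN1c1c(cccc1C(C)C)C(C)C)c1c(cccc1C(C)C)C(C)C)[C:5]1=[C:2](C)[NH2+:3]c2c(cccc21)C(=[O:4])c1ccc[nH]1`. The energies and structures stem from a neural network potential named OrbMol v2. I look at the atoms that move. In the drawing C2-N3 forms while Au6-C2 breaks. The step is the closure of a five-membered ring by a neighbouring heteroatom on a gold-bound alkyne. In the starting complex Au6 carries a bis(diisopropylphenyl) imidazolylidene carbene. The system holds a single positive charge in all, and the counterion was left out. At the end I find Au6 on C5 and C1, and N3 sits in the new ring with H3 still on it.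

The drawing leaves me with questions. How far along is the new bond at the top of the path? At the saddle point C2-N3 is 2.28 Å, in the second minimum 1.51 Å. Does Au6 let go of C2 in step with that? Au6-C2 measures 2.65 Å at the saddle point, against 2.24 Å in the first minimum and 3.07 Å in the second minimum. Does Au6 slide onto C5? At the saddle point Au6-C5 comes to 2.08 Å; it is 2.28 Å in the first minimum and 2.04 Å in the second minimum. The angle Au6-C5-C2 reads 102° in the transition structure, against 72° in the first minimum and 129° in the second minimum. What happens to the alkyne itself? C5-C2 moves from 1.23 Å through 1.26 Å in the transition structure to 1.34 Å. Does the carbene stay in place on the metal? Au6-C1 is 2.03 Å in the first minimum, 2.03 Å at the transition state and 2.04 Å in the second minimum. The angle C1-Au6-C5 runs from 177° at the saddle to 175° in the second minimum. Does H3 stay by O4? H3···O4 is 2.0 Å in the first minimum, 2.0 Å at the transition state and 2.2 Å in the second minimum.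

Now I turn to the energies. OrbMol v2 approximates ωB97M-V/def2-TZVPD, and a small network trained at this level on like steps corrected its electronic energies. Zero-point energy is left out of the electronic energies. The scale is gas-phase electronic energy, from the first minimum. The profile gives a climb of 16.6 kcal/mol to the saddle point. The path was traced from one starting conformer. The second minimum sits 7.8 kcal/mol below the first. That leaves me with a barrier of 24.4 kcal/mol for the way back.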